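How far along its path does the saddle point of this step lie, how does that go with the reaction energy, and where does this step stand among the steps of its class?

The groups at the reacting atoms come straight off the reaction as drawn, `C=[C:1]=[O:8].CC[CH:7]=[C:4]=O>>C=[C:1]1[O:8][C:4](=O)[C@@H:7]1CC`. As drawn, from left to right, this step is a [2+2] cycloaddition of two ketenes to a 4-alkylidene beta-lactone (the diketene type).

The left-hand partner is the parent ketene, `C=[C:1]=[O:8]`. Its central carbon is C1, double-bonded to O8 on one side and to a methylene group on the other, and that methylene group carries two hydrogens. The right-hand partner, `CC[CH:7]=[C:4]=O`, is a ketene with an ethyl group. C7 is its substituted end: it bears the ethyl group and one hydrogen and is double-bonded to C4. C4 is the central carbon of this ketene, and it also carries an unlabelled oxygen through a double bond. Of the four labelled atoms, C7 alone carries an alkyl group; C1 and C4 are central ketene carbons, and O8 is the oxygen of the parent ketene.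

Now the bonds. The C7-C1 bond forms, between the substituted end of one ketene and the central carbon of the other. The C4-O8 bond forms, between the central carbon of the ethyl-bearing ketene and the oxygen of the parent one. C7-C4 drops to a single bond, and C1-O8 drops to a single bond. Two bonds form in this step, and none breaks as drawn.

The product, `C=[C:1]1[O:8][C:4](=O)[C@@H:7]1CC`, holds a four-membered ring. Going round it one meets C1, O8, C4 and C7. The methylene group stays on C1, double-bonded to it on both sides of the arrow. The unlabelled oxygen stays on C4 as the carbonyl group of the lactone, and O8 is now the ring oxygen. C7 ends with four different neighbours: C1, C4, the ethyl group and a hydrogen. It is drawn with a defined configuration.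

The path followed from the saddle point down to both ends links the complex of the two ketenes with this product. The question to put to the calculation is how far the two forming bonds have come at that saddle point.

A bond's progress is the share made of its change in Wiberg bond order from end to end of the path; the energies, electronic, in the gas phase, at B3LYP-D3(BJ)/def2-SVP, count from the complex of the two partners. 22.3 kcal/mol up to the saddle point, -26.1 kcal/mol from end to end of the path. At the saddle point C7-C1 measures 1.73 Å (bond order 0.62) and C4-O8 measures 2.37 Å (bond order 0.14). The 251 steps of its class, computed alike, have a median of 33% for how far the two forming bonds have come at the saddle point, and eight of ten lie between 26% and 44%; here it is 39% on the mean: this step lies inside that span. These steps split at their median reaction energy, -30.8 kcal/mol: the more downhill half has its saddle points at a median of 28%, the other half at 39%: in this class the bonds have come less far at the saddle points of the more downhill steps; this step is of the less downhill half. Beside two other classes computed alike, from the most downhill on, each with its median reaction energy and the median of how far the bonds have come at its saddle points: 67 steps of the kind a diimide reduction of an alkyne: -89.5 kcal/mol, 15%; this step's own class, 251 steps: -30.8 kcal/mol, 33%; 58 steps of the kind a 1,5-electrocyclisation of a vinyldiazo compound to a 3H-pyrazole: -2.4 kcal/mol, 41%. In 97 of every 100 steps of this step's class the bond that stands in C7-C1's place is further along at the saddle point than the one in C4-O8's, in 0 the other way round; in 3 the two are level or no call can be made; in this step C7-C1 is the further along. Within 11 points of the median of this step's class: there lie eight of ten or more of its steps, and so much a next step of the class has to allow for; less far the more downhill that next step is. At the more reliable ωB97M-V/def2-TZVP the median reaction energy for the 1,5-electrocyclisation of a vinyldiazo compound to a 3H-pyrazole would be about -9 kcal/mol in place of -2.4 kcal/mol.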